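What sits on or next to the reacting atoms in `COC(=O)[C:5]1=[CH:9][C@@H:3]2[C@@](C)(OC)C[C@H:2]1[O:1][C:6]2=O>>COC(=O)[C:5]1=[CH:2]C[C@](C)(OC)[CH:3]=[CH:9]1.O=[C:6]=[O:1]`? C3 and C2 are the two ring carbons that give up a bond, and each carries one hydrogen. C3 is bonded to C6, the carbonyl carbon of a lactone bridge, and C2 is bonded to O1, the ring oxygen of that bridge. Next to C3 stands a ring carbon with no hydrogen, which bears a methyl group and a methoxy group. Next to C2 stands a methylene carbon, which links C2 to that same substituted carbon. C2 is also bonded to C5, and C5 bears the methyl ester group. C9, between C5 and C3, carries one hydrogen and no other group.

As drawn, from left to right, this step is a retro-Diels-Alder loss of carbon dioxide from the bicyclic adduct of a 2-pyrone and an alkene.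

What does each molecule look like as a whole? The reactant `COC(=O)[C:5]1=[CH:9][C@H:3]2[C:6](=O)[O:1][C@@H:2]1C[C@]2(C)OC` contains a six-membered carbocycle made of C5, C9, C3, the substituted carbon, the methylene carbon and C2. Its one ring double bond joins C5 and C9. O1 and C6 span the carbocycle from C2 to C3, and C6 also carries the carbonyl oxygen. The larger product, `COC(=O)C1=CC[C@](C)(OC)C=C1`, is again a six-membered carbocycle, now with two ring double bonds. The other product, `O=[C:6]=[O:1]`, is carbon dioxide, and it holds O1, C6 and the carbonyl oxygen.

Which bonds are cut? C3-C6 breaks and C2-O1 breaks. Those are the two bonds that part the lactone bridge from the carbocycle, and the drawing shows no bond between atoms that were apart in the reactant.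

What becomes of the bonds that stay? C3-C9 rises to a double bond. C5-C2 rises to a double bond. C9-C5 drops to a single bond, and it now links the two new ring double bonds. O1-C6 rises to a double bond in the carbon dioxide.

Where do the groups end up? The methyl ester group stays on C5, which is now double-bonded to C2. The methyl and methoxy groups stay on their carbon, which now stands next to the double bond at C3. The methylene carbon still stands between that carbon and C2.

At what point of the path between these two ends does the saddle point of this step stand?

At B3LYP-D3(BJ)/def2-SVP in the gas phase: electronic energies, counted from the minimum at the reactant end of the path; a bond's progress is the share made of its change in Wiberg bond order between the path's two ends. This step's barrier is 31.2 kcal/mol and its reaction energy -8.1 kcal/mol. The saddle point in numbers: C3-C6 1.83 Å (bond order 0.55) and C2-O1 2.14 Å (bond order 0.28). There the two breaking bonds have come 55% of their way on the mean; in its class, 246 steps computed alike, the median is 54% and eight of ten lie between 53% and 55%: this step lies at the upper edge of that span, within a point of its end. Of these steps the half with a reaction energy of -9.5 kcal/mol or under has its saddle points at a median of 54%, the other half at 54%: within a point of each other: in this class the two halves do not part; this step is of the less downhill half. Its class beside two others computed alike, in the order of their median reaction energies; each gives that median and the median of how far the bonds have come at the saddle points: a 1,3-dipolar cycloaddition of a nitrile imine to an imine, 42 steps: -52.4 kcal/mol, 21%; this step's class, 246 steps: -9.5 kcal/mol, 54%; a ring opening of an aziridine to an azomethine ylide, 51 steps: -1.2 kcal/mol, 58%. Of every 100 steps of this step's class 0 have the bond in C3-C6's place further along at the saddle point, 100 the one in C2-O1's place, and in 0 the two are level or no call can be made; in this step C2-O1 is the further along. A next step of this step's class has one point to allow for around the class's median: eight of ten or more of its steps keep within that. At the more reliable ωB97M-V/def2-TZVP the median reaction energy for the ring opening of an aziridine to an azomethine ylide would be about +7 kcal/mol in place of -1.2 kcal/mol, so over half of the steps counted for it are uphill, not downhill.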